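`CC(C)C[C:2]([C:7](C)=[O:10])=[C:3]=[O:8].C[C:4]#[CH:9]>>CC(C)C[c:2]1[c:7](C)[o:10][cH:9][c:4](C)[c:3]1=[O:8]`

`CC(C)C[C:2]([C:7](C)=[O:10])=[C:3]=[O:8].CO[C:4]#[CH:9]>>CO[c:4]1[c:3](=[O:8])[c:2](CC(C)C)[c:7](C)[o:10][cH:9]1`

As drawn, from left to right, either reaction is a [4+2] cycloaddition of an alpha-oxoketene with an alkyne to a 4H-pyran-4-one.

One change separates the two drawings: the group on C4 of the alkyne is a methyl group in the methyl member and a methoxy group, bonded through its oxygen, in the methoxy member. Everything else is shared. C4 is triple-bonded to C9, and C9 carries a hydrogen, so the alkyne is terminal. The other molecule is the same alpha-oxoketene in both reactions. Its C2 bears an isobutyl chain, the ketene carbon C3 with its oxygen O8, and an acetyl group whose carbonyl carbon C7 holds O10.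

Two bonds form, O10-C9 and C3-C4, and no bond breaks as drawn. The changed group sits directly on C4, an atom of the new C3-C4 bond. O10-C7 drops to a single bond, C2-C3 drops to a single bond, C9-C4 drops to a double bond, and C7-C2 rises to a double bond.

Each product is a six-membered ring with one oxygen in it. Round the ring run O10, C9, C4, C3, C2 and C7. C3 is now the ring carbonyl carbon with O8, flanked by C4 with the changed group and C2 with the isobutyl chain. C7 keeps its methyl group and C9 its hydrogen.

Two barriers that lie 1.0 kcal/mol or less apart count as too close to call; each structure is optimised at B3LYP-D3(BJ)/def2-SVP, and the harmonic frequencies are computed on it at the same level; the barriers are given at B3LYP-D3(BJ)/def2-SVP, in the gas phase, all of them; for either member a barrier is the height above the separated molecules; for the free energies every molecule counts as an ideal gas at 1 atm and 298.15 K; from two separated molecules a barrier in free energy also counts the free motion that is lost when the two move as one at the saddle point, which the electronic energy leaves out.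

For the methyl member the barrier in electronic energy is 20.0 kcal/mol, for the methoxy member it is 20.8 kcal/mol: the two lie 0.8 kcal/mol apart, too close to call.

In free energy the calculation gives 33.9 kcal/mol for the methyl member and 35.1 kcal/mol for the methoxy member; the gap is 1.2 kcal/mol, and the lower barrier is the methyl member's.

From electronic energy to free energy the methyl member's barrier moves by +13.9 kcal/mol and the methoxy member's by +14.3 kcal/mol: the gap (the methoxy member's barrier less the methyl member's) goes from +0.8 kcal/mol to +1.2 kcal/mol and so moves by 0.4 kcal/mol.

With 299 pairs of 216 reactions of this class counted, a single barrier moves by a median of 12.7 kcal/mol, the gap of a pair by a median of 0.5 kcal/mol, signs left aside; eight of ten gaps stay within 0.8 kcal/mol; among the 196 pairs with a called gap in electronic energy the order is the same in free energy for 170, the other way round for none and too close to call for 26; this pair is one of those counted.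

For a further pair of this class, the gap in electronic energy carries over to free energy as it is, within 0.8 kcal/mol in eight cases of ten; against a gap's 0.5 kcal/mol, a barrier's own median move is 12.7 kcal/mol: twice as much or more; the 0.8 kcal/mol comes from the spread of the gaps' moves and says nothing of the error of the harmonic treatment.

Worked on this pair: a move of 0.4 kcal/mol, within the allowance of 0.8 kcal/mol; too close to call in electronic energy, the pair's order is called in free energy: the methyl member has the lower barrier.

How often such an estimate holds was counted on some computed cases of the class; for further cases it may hold less often.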